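`C[C:9]#[N+:8][C-:5](Oc1ccccc1)[CH:1]=[CH2:2]`

Question: what does the barrier of this step amount to, and how many numbers can carry that name for one saddle point?

Answer. C5 carries a phenoxy group, a bond to N8 and a bond to the vinyl carbon C1, whose neighbour C2 is the methylene end of the vinyl group. N8 bears the positive formal charge and C5 the negative one. On the other side of N8 stands C9, triply bonded to it and carrying a methyl group. The step as drawn is `C[C:9]#[N+:8][C-:5](Oc1ccccc1)[CH:1]=[CH2:2]>>C[C:9]1=[N:8][C:5](Oc2ccccc2)=[CH:1][CH2:2]1`. As drawn, from left to right, this step is a 1,5-electrocyclisation of a C-vinyl nitrile ylide. C9-C2 forms. C5-C1 rises to a double bond, C1-C2 drops to a single bond and N8-C9 drops from a triple to a double bond. The product holds a five-membered ring, with the phenoxy group still in place and both formal charges gone.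

How high is the climb to the saddle point? From which starting point is it counted? What do other levels give for the same structures, and what do solvent models do to the number?

Energies are given in electronic energy at ωB97M-V/def2-TZVP//B3LYP-D3(BJ)/def2-SVP in the gas phase, unless something else is named, and a barrier is counted from the reactant at its lowest located minimum. On that count the calculation finds a barrier in electronic energy above the reactant at its lowest located minimum at ωB97M-V/def2-TZVP//B3LYP-D3(BJ)/def2-SVP in the gas phase that comes to 9.1 kcal/mol. The path has a starting point of its own as well. Counted from there, the step has a barrier in electronic energy above the minimum at the reactant end of the path at ωB97M-V/def2-TZVP//B3LYP-D3(BJ)/def2-SVP in the gas phase that comes to 8.0 kcal/mol.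

Now the level of theory. With the saddle point and the minima on both sides kept as optimised at B3LYP-D3(BJ)/def2-SVP, the barrier in electronic energy above the reactant at its lowest located minimum in the gas phase comes to 11.6 kcal/mol at B3LYP-D3(BJ)/def2-SVP, 11.3 kcal/mol at M06-2X/6-311+G(d,p), 10.9 kcal/mol at PBE0-D3(BJ)/def2-SVP, 10.1 kcal/mol at ωB97X-D/6-311+G(d,p) and 9.1 kcal/mol at ωB97M-V/def2-TZVP. Three of these levels can also be set against the level that produced the geometries. For the first, going from B3LYP-D3(BJ)/def2-SVP to M06-2X/6-311+G(d,p)//B3LYP-D3(BJ)/def2-SVP, in electronic energy in the gas phase, moves the barrier, counted from the reactant at its lowest located minimum, by 0.3 kcal/mol, which counts as about the same. For the second, going from B3LYP-D3(BJ)/def2-SVP to PBE0-D3(BJ)/def2-SVP//B3LYP-D3(BJ)/def2-SVP, in electronic energy in the gas phase, moves the barrier, counted from the reactant at its lowest located minimum, by 0.7 kcal/mol, which counts as about the same. For the third, going from B3LYP-D3(BJ)/def2-SVP to ωB97X-D/6-311+G(d,p)//B3LYP-D3(BJ)/def2-SVP, in electronic energy in the gas phase, lowers the barrier, counted from the reactant at its lowest located minimum, by 1.5 kcal/mol.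

Solvent models come last, with two models for each of two solvents. For one solvent, going from the gas phase to a conductor-like polarizable continuum model of acetonitrile at B3LYP-D3(BJ)/def2-SVP, in electronic energy, moves the barrier, counted from the reactant at its lowest located minimum, by 0.8 kcal/mol, which counts as about the same. In its second model, going from the gas phase to the SMD (solvation model based on density) continuum model of acetonitrile at B3LYP-D3(BJ)/def2-SVP, in electronic energy, moves the barrier, counted from the reactant at its lowest located minimum, by 1.0 kcal/mol, which counts as about the same. For the other solvent, going from the gas phase to a conductor-like polarizable continuum model of toluene at B3LYP-D3(BJ)/def2-SVP, in electronic energy, moves the barrier, counted from the reactant at its lowest located minimum, by 0.4 kcal/mol, which counts as about the same. In its second model, going from the gas phase to the SMD (solvation model based on density) continuum model of toluene at B3LYP-D3(BJ)/def2-SVP, in electronic energy, moves the barrier, counted from the reactant at its lowest located minimum, by 0.2 kcal/mol, which counts as about the same.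

The step ends with a reaction energy in electronic energy between the minima at the two ends of the path at ωB97M-V/def2-TZVP//B3LYP-D3(BJ)/def2-SVP in the gas phase that comes to -53.6 kcal/mol. It also carries a reaction energy in electronic energy between the minima at the two ends of the path at B3LYP-D3(BJ)/def2-SVP in the gas phase that comes to -45.2 kcal/mol.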